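In the step `C[N:1]([NH:9]O)[CH:8](C)[CH:7]=O>>C/[N:1]=[CH:8]\C.O=[CH:7][NH:9]O`, the carbon C8 carries a methyl group and the formyl carbon C7, and it is bonded to N1. N1 bears a second methyl group and is joined to N9, which carries a hydroxyl group and one hydrogen. The formyl group passes from C8 to N9 as drawn, and the fragment left behind holds C8 and N1. Two bonds break, C8-C7 and N1-N9. N9-C7 forms as the new bond, and C8-N1 rises to a double bond. The reacting atoms C7, C8, N1 and N9 form a ring of four atoms at the transition state.

The forecaster thought that a four-centre exchange should be costly, and it reasoned that the weak nitrogen-nitrogen bond and a good pairing of nucleophile and electrophile would temper the price. The forecaster reasoned that addition of N9 to the aldehyde carbon C7 would be the easiest motion available. It expected N9-C7 to change earlier than C8-C7. The forecaster pictured the two breaking bonds letting go in a second stage past the saddle point, so the path should run in two stages. The forecaster judged that the transition state should lie late, since the cost of the four-membered ring would be relieved only once fragmentation began.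

The level is B3LYP-D3(BJ)/def2-SVP in the gas phase and the energies are given in electronic energy, unless something else is named; a barrier is counted from the minimum at the reactant end of the path. Bond orders are Wiberg bond orders in the IAO basis. The atoms to watch on the path are N9 and C7: 1% into the stretch of the path in which the bonds change, the electronic energy at B3LYP-D3(BJ)/def2-SVP in the gas phase stands at 9.8 kcal/mol above the minimum at the reactant end of the path; N9-C7 is 2.30 Å long (bond order 0.12), C8-C7 is 1.53 Å long (0.94), N1-N9 is 1.44 Å long (0.99).

Do the bonds change together or one after the other? The blind forecast that the path would run in two stages does not hold: along the path the bonds change in one stage. The forecast that N9-C7 would change before C8-C7 along the path holds: along the path N9-C7 changes before C8-C7. For the forming bond, N9-C7 reaches half of its change at 46% of the stretch of the path in which the bonds change. In the carbon-carbon bond, C8-C7 reaches half of its change at 75% of that stretch. At the nitrogen end, N1-N9 reaches half of its change at 65% of that stretch.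

Where on this stretch does the transition state lie? The transition state comes at 72% of that stretch. The blind forecast that the transition state would be late does not hold: judged by how far the bond changes have come, the transition state is central. At the transition state, N9-C7 is further along than C8-C7, and at the transition state, N1-N9 is further along than C8-C7.

How high does the saddle point stand? The calculation finds a barrier in electronic energy above the minimum at the reactant end of the path at B3LYP-D3(BJ)/def2-SVP in the gas phase that comes to 55.8 kcal/mol. Beside it stands a barrier in electronic energy above the minimum at the reactant end of the path at ωB97M-V/def2-TZVP//B3LYP-D3(BJ)/def2-SVP in the gas phase that comes to 62.6 kcal/mol. As to that height, the blind forecast of 42.0 kcal/mol for the barrier in electronic energy above the minimum at the reactant end of the path at B3LYP-D3(BJ)/def2-SVP in the gas phase was 13.8 kcal/mol too low.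

At the saddle point attention goes to N9-C7, C8-C7 and N1-N9: 72% into the stretch of the path in which the bonds change, the electronic energy at B3LYP-D3(BJ)/def2-SVP in the gas phase stands at 55.8 kcal/mol above the minimum at the reactant end of the path; N9-C7 is 1.56 Å long (bond order 0.83), C8-C7 is 1.78 Å long (0.60), N1-N9 is 2.06 Å long (0.36). The point at 72% of that stretch is not the path's end: its energy stands 75.4 kcal/mol above the minimum at the product end of the path. The step as a whole has a reaction energy of -19.6 kcal/mol in electronic energy between the minima at the two ends of the path at B3LYP-D3(BJ)/def2-SVP in the gas phase.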